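How high is the barrier when this cyano-bearing diene meets this alkene with its trifluoroacetyl group?

Begin with the groups on the reacting atoms, as the drawing gives them: `N#C/[CH:1]=[CH:6]/[CH:2]=[CH2:9].O=C(C(F)(F)F)[CH:8]=[CH2:4]>>N#C[C@@H:1]1[CH:6]=[CH:2][CH2:9][C@H:8](C(=O)C(F)(F)F)[CH2:4]1`. As drawn, from left to right, this step is a Diels-Alder reaction.

The diene is a chain of four carbons, C1, C6, C2 and C9, with its double bonds between C1 and C6 and between C2 and C9. A cyano group stands on the end carbon C1, and the other end, C9, is a bare methylene. The partner is an alkene of two carbons: C8 bears the trifluoroacetyl group, a ketone carbonyl that carries a trifluoromethyl group, and C4 is a bare methylene.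

Two bonds form. C9-C8 joins the methylene end of the diene to the carbon with the trifluoroacetyl group, and C1-C4 joins the cyano-bearing carbon to the methylene end of the alkene. C8-C4, C6-C1 and C9-C2 each drop to a single bond, and C2-C6 rises to a double bond.

The saddle point is endo, with trifluoroacetyl as the reference group, and s-cis at the carbonyl group on C8; its reacting atoms form a ring of six atoms.

The product has a new ring of six carbons. C1 and C8 are now ring carbons with one hydrogen each, bearing the cyano and the trifluoroacetyl group, and C9 and C4 are ring methylenes.

The two barriers are taken from the separated molecules; one level serves throughout, B3LYP-D3(BJ)/def2-SVP, for geometries and harmonic frequencies too; free energies are for ideal gases at 1 atm each, 298.15 K; in this class two molecules meet at the saddle point. Three terms lead from the electronic barrier to the free energy of activation: zero-point energy, thermal enthalpy, and minus the temperature times the entropy, each as a change. This step's barrier: 8.5 kcal/mol in electronic energy, 24.3 kcal/mol in free energy; the correction is +15.8 kcal/mol. Two molecules become one unit at the saddle point, so free motion turns into vibration: the entropy term alone comes to +14.8 kcal/mol. Over 3,917 counted steps of the class: a median correction of +15.0 kcal/mol, +14.2 kcal/mol to +15.8 kcal/mol for four in five; this step's correction lies at the upper end of that range. For a further step of the class: its electronic barrier plus 15.0 kcal/mol, margin 0.8 kcal/mol: enough in at least four of five counted steps. Checked on this step itself: 23.5 kcal/mol from the rule, 24.3 kcal/mol from the calculation, a distance of 0.8 kcal/mol, inside the margin.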